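How close can someone get to the barrier and the transition state of this step, knowing only the structures?

Let us start with what the forecaster could see, and what not. It had the drawing of the step, the list of bonds that change, the level and the medium. It had no number from the calculation. The step as drawn is this: `c1coc([C:6](CCC/[CH:2]=[CH:3]/[CH:7]=[CH2:4])=[CH2:9])c1>>c1coc([C@@:6]23CCC[C@H:2]2[CH:3]=[CH:7][CH2:4][CH2:9]3)c1`. The step drawn here, read from left to right, is an intramolecular Diels-Alder reaction.

Read the left side slowly. An open chain ends in a diene made of C2, C3, C7 and C4, with C4 as its terminal methylene carbon. Three methylene groups link C2 to C6. C6 carries a furan ring and is double-bonded to the methylene carbon C9. Two bonds form, C4-C9 and C2-C6. C7-C3 rises to a double bond, while C4-C7, C3-C2 and C9-C6 each drops to a single bond. The product is a five-membered ring fused to a six-membered ring, and the furan ring stands on a carbon of the ring fusion.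

Now the forecaster's reasoning. The forecaster reasoned that the furan ring on C6 would delocalize any partial radical or positive character at the alkene carbon whose bond forms later. It reasoned that C4-C9, joining the two unsubstituted termini, should form first. The forecaster expected C2-C6 to lag behind. The forecaster thought the tether would limit how far apart C2 and C6 could drift. It guessed one length for each forming bond, with C4-C9 the shorter of the two. The forecaster pictured a central transition state, midway between reactant and product in bond development. For the energy, the forecaster assumed that no strong donor and acceptor pairing would help the step. It expected some cost in closing the five-membered ring. It also expected entropy to favour this step over a bimolecular version. The forecaster concluded with one figure for the free-energy barrier.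

Now to the calculation. It locates a saddle point with a single imaginary frequency of 451i cm-1, and along the path the bonds change in one stage.

Begin with the distances. The new bond between the two methylene ends comes to a C4-C9 distance of 1.55 Å at the product end of the path, and the saddle point on the way has a C4-C9 distance of 2.16 Å at the transition state. The forecast of 2.15 Å for C4-C9 came out 0.01 Å too short, which counts as a hit.

At the tethered end of the pair, the same two points of the path give a C2-C6 distance of 1.56 Å at the product end of the path and a C2-C6 distance of 2.36 Å at the transition state. The forecast of 2.40 Å for C2-C6 came out 0.04 Å too long, which counts as a hit.

How far have the bonds come at that point? Here bond orders are Wiberg bond orders in the IAO basis and charges are IAO charges, at B3LYP-D3(BJ)/def2-SVP. The bond order of C4-C9 at the transition state, 0.43, is larger than that of C2-C6, 0.25. The atoms of the old diene show C7-C3 with a bond order of 1.37 at the transition state, C4-C7 with a bond order of 1.48 and C3-C2 with a bond order of 1.52. The old alkene bond shows C9-C6 with a bond order of 1.44. Of the stretching of the two forming bonds in the imaginary mode, C4-C9 makes up 69%. C4-C9 has made 43% of its change in bond order at the transition state, and C2-C6 has made 27% of its change in bond order. The two forming bonds have made 35% of their change in bond order on average. The blind forecast that the transition state would be central does not hold: the saddle point is early.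

That leaves the energies, and here the level is ωB97M-V/def2-TZVP//B3LYP-D3(BJ)/def2-SVP in the gas phase and the energies are given in free energy (low modes after Grimme, 1 atm), unless something else is named; a barrier is counted from the minimum at the reactant end of the path. Across the whole path the calculation has a -24.5 kcal/mol reaction energy in free energy (low modes after Grimme, 1 atm) between the minima at the two ends of the path at ωB97M-V/def2-TZVP//B3LYP-D3(BJ)/def2-SVP in the gas phase.

And how high is the climb on the way there? Keeping the structures of the saddle point and of the minima on both sides as B3LYP-D3(BJ)/def2-SVP gave them, the barrier in free energy (low modes after Grimme, 1 atm) above the minimum at the reactant end of the path in the gas phase is 23.4 kcal/mol at B3LYP-D3(BJ)/def2-SVP, 26.1 kcal/mol at B3LYP-D3(BJ)/def2-TZVP, 23.2 kcal/mol at PBE0-D3(BJ)/def2-TZVP, 30.8 kcal/mol at ωB97X-D/def2-TZVP and 28.7 kcal/mol at ωB97M-V/def2-TZVP. The blind forecast of 28.0 kcal/mol for the barrier in free energy (low modes after Grimme, 1 atm) above the minimum at the reactant end of the path at ωB97M-V/def2-TZVP//B3LYP-D3(BJ)/def2-SVP in the gas phase came out 0.7 kcal/mol too low, which counts as a hit.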